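Notes to self on the methyl shift in the N-formyl aziridine `O=C[N:1]1C[C@@H:8]1[CH3:6]`, which goes to `O=C[N+:1]1([CH3:6])C[CH-:8]1`.

Start with what sits where. N1 is a ring nitrogen in a three-membered ring and carries the formyl group. C8 is the ring carbon bonded to N1, and it carries the methyl carbon C6. The other ring carbon is a methylene and has no label. So C6, C8 and N1 are three atoms in a row, with C8 in the middle.

In the product, C6 sits on N1. That means C6-N1 forms and C6-C8 breaks. The ring itself stays closed as drawn. N1 is drawn with a formal positive charge in the product, and C8 with a formal negative charge. The two charged atoms are direct neighbours in the ring. The methyl carbon moves from one atom to the adjacent one, so the reacting atoms C6, C8 and N1 make a ring of three atoms at the transition state.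

Questions to carry along the path. How far from C8 and how close to N1 is C6 at each point? Where does the transition state lie? How high is the top? Do the two bond changes have an order?

Conventions once, then I leave them alone: bond orders are Wiberg bond orders in the IAO basis. Also, the level is B3LYP-D3(BJ)/def2-SVP in the gas phase and the energies are given in electronic energy, unless something else is named; a barrier is counted from the minimum at the reactant end of the path.

Now walk from the reactant end. The thing to look at is the methyl carbon and its two contacts, the old one to C8 and the new one to N1. In the calculation, 28% into the stretch of the path in which the bonds change, the electronic energy at B3LYP-D3(BJ)/def2-SVP in the gas phase stands at 99.9 kcal/mol above the minimum at the reactant end of the path; C6-N1 is 1.96 Å long (bond order 0.21), C6-C8 is 1.87 Å long (0.78).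

Where is the top? According to the calculation, the transition state lies at 52% of the stretch of the path in which the bonds change. By the same calculation, judged by how far the bond changes have come, the transition state is central.

What about the order of the two bond changes there? The calculation finds that C6-C8 and C6-N1 are about equally far along at the transition state. As for the midpoints of the two changes, C6-N1 reaches half of its change at 50% of the stretch of the path in which the bonds change, and C6-C8 reaches half of its change at 48% of that stretch. On the shape of the profile, the calculation says that the path has a single stage.

How high is the top, then? For the climb the calculation gives a barrier of 110.8 kcal/mol in electronic energy above the minimum at the reactant end of the path at B3LYP-D3(BJ)/def2-SVP in the gas phase. Single points on the same geometries give a barrier of 110.0 kcal/mol in electronic energy above the minimum at the reactant end of the path at ωB97M-V/def2-TZVP//B3LYP-D3(BJ)/def2-SVP in the gas phase.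

Next, the far side of the top. Same two contacts of C6 to check, plus the energy at that point. On the way to the product end, the calculation finds that 76% into the stretch of the path in which the bonds change, the electronic energy at B3LYP-D3(BJ)/def2-SVP in the gas phase stands at 101.7 kcal/mol above the minimum at the reactant end of the path; C6-N1 is 1.68 Å long (bond order 0.80), C6-C8 is 2.14 Å long (0.17).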